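`CC(=O)[N-:3]/[N+:7](C)=[N:5]/C.CO[C:8](C)=[CH2:6]>>CO[C@@:8]1(C)[N:5](C)[N:7](C)[N:3](C(C)=O)[CH2:6]1`

`CC(=O)[N-:3]/[N+:7](C)=[N:5]/C.C[C:8](CC#N)=[CH2:6]>>CC(=O)[N:3]1[N:7](C)[N:5](C)[C@:8](C)(CC#N)[CH2:6]1`

Taken from left to right as drawn, each of the two reactions is a 1,3-dipolar cycloaddition of an azimine to an alkene.

Both reactions start from the same azimine on the left-hand side. Its chain of three nitrogen atoms runs from N3, which carries the acetyl group and the formal negative charge, through N7, which carries a methyl group and the formal positive charge, to N5, which carries a methyl group and is double-bonded to N7. Beside it stands an alkene, in which the methylene end C6 is double-bonded to C8, and C8 bears a methyl group. The right-hand side of each reaction holds one neutral molecule with a five-membered ring, running N3, N7, N5, C8, C6. Two bonds are new in both reactions: N5-C8 and N3-C6. N5-N7 drops to a single bond, C8-C6 drops to a single bond, and the formal charges on N3 and N7 are gone. The one group changed stands on C8, an atom whose bonds change, on both sides of each reaction. In the methoxy member it is the methoxy group, joined to C8 through its oxygen. In the cyanomethyl member it is the cyanomethyl group, joined to C8 through its methylene carbon, with the cyano group one carbon away from C8.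

Either member's reaction energy is a difference between the separate, relaxed molecules of the two sides: right-hand side less left-hand side; a difference of 1.0 kcal/mol or less is too close to call; above that, the lower reaction energy is the more negative or less positive one; reactants and products keep the structures optimised at B3LYP-D3(BJ)/def2-SVP, at whichever level their energy is computed; gas phase and electronic energy are common to the four reaction energies.

At B3LYP-D3(BJ)/def2-SVP, -42.2 kcal/mol is computed as the reaction energy of the methoxy member, -47.1 kcal/mol as that of the cyanomethyl member: a difference of 4.9 kcal/mol, and the cyanomethyl member lies lower.

At ωB97M-V/def2-TZVP the methoxy member shows a reaction energy of -44.0 kcal/mol, the cyanomethyl member one of -48.6 kcal/mol: the cyanomethyl member is lower in reaction energy by 4.6 kcal/mol.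

Subtracting the methoxy member's reaction energy from the cyanomethyl member's gives the energy of a formal exchange: the cyanomethyl member's reaction forwards, the methoxy member's backwards.

On going from B3LYP-D3(BJ)/def2-SVP to ωB97M-V/def2-TZVP the reaction energy of the methoxy member shifts by -1.8 kcal/mol, the one of the cyanomethyl member by -1.5 kcal/mol; with its sign, the difference is -4.9 kcal/mol before and -4.6 kcal/mol after the change, 0.3 kcal/mol apart.

Within the class (300 counted pairs from 222 reactions), this change of level shifts a reaction energy by 1.4 kcal/mol and the difference within a pair by 0.8 kcal/mol, median sizes; in eight pairs out of ten the difference changes by at most 1.4 kcal/mol; a lower member can be named at B3LYP-D3(BJ)/def2-SVP in 235 pairs: at ωB97M-V/def2-TZVP the same member is lower in 214, the other in none, and the call is too close in 21; this pair is one of the pairs counted for the class.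

Given a further pair from this class, carry the difference at B3LYP-D3(BJ)/def2-SVP over unchanged; eight times out of ten the difference at ωB97M-V/def2-TZVP lies within 1.4 kcal/mol of that; the ranking is kept in 214 of 235 ranked pairs; single reaction energies are shifted more, but less than twice as much: 1.4 kcal/mol against 0.8 kcal/mol in the median; the counts compare one setting with the other and give no verdict on either level.

Held against that rule, this pair's difference changes by 0.3 kcal/mol, within the rule's 1.4 kcal/mol; at B3LYP-D3(BJ)/def2-SVP as at ωB97M-V/def2-TZVP, the lower reaction energy belongs to the cyanomethyl member.

How often such an estimate holds was counted on some computed cases of the class; for further cases it may hold less often.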